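Let us start at the reactant end, with every bond still as it is drawn. On the board we have `C[C:5](=[O:2])/[C:7](O)=[C:6](\C)N`. It is an open chain. C5 is a carbonyl carbon: it carries a methyl group and is doubly bonded to O2. C5 is joined to C7, which bears a hydroxyl group, and C7 is doubly bonded to C6, which carries a methyl group and an amino group. Four atoms in a row, then, O2, C5, C7, C6, with a double bond at each end of the row and a single bond in the middle.

Now the product, `C[C:5]12[O:2][C:7]1(O)[C:6]2(C)N`. Here C5-C6 forms and C7-O2 forms. We read the rings off the drawing. C5, C7 and C6 make a three-membered carbon ring. C5, O2 and C7 make a second three-membered ring with the oxygen in it. The two rings share the bond between C5 and C7, so the product is bicyclic. In the drawing C7-C6 drops to a single bond, and C5-O2 drops to a single bond as well. The four reacting atoms form a ring of four at the transition state.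

What do we want to know? How high is the top of this path? Where along the bond changes does the top lie? How far have the two new bonds come there, and where do they stand near the product end?

We need two conventions on the board. For the bonds, by bond order is meant the Wiberg bond order in the IAO basis, by charge the IAO charge. For the heights, energies are given in electronic energy at B3LYP-D3(BJ)/def2-SVP in the gas phase, unless something else is named, and a barrier is counted from the minimum at the reactant end of the path.

We walk along the path and keep our eyes on the two closing distances, from C5 across to C6 and from C7 across to O2. As for the course as a whole, the path has a single stage. At the top of the path the calculation gives the following for these two contacts: at 53% of the stretch of the path in which the bonds change the electronic energy at B3LYP-D3(BJ)/def2-SVP in the gas phase is 92.6 kcal/mol above the minimum at the reactant end of the path, with C5-C6 at 1.87 Å (bond order 0.56), C7-O2 at 1.94 Å (0.48). On the location of the top, the transition state comes at 53% of the stretch of the path in which the bonds change, and judged by how far the bond changes have come, the transition state is central.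

For each new bond we can ask where on the path its own midpoint lies. The calculation finds that C5-C6 is half changed at 45% of the stretch of the path in which the bonds change, and that C7-O2 is half changed at 53% of that stretch.

So what does the climb cost? From the path itself the calculation gives a 92.6 kcal/mol barrier in electronic energy above the minimum at the reactant end of the path at B3LYP-D3(BJ)/def2-SVP in the gas phase. With the second functional on the same geometries it gives a 91.1 kcal/mol barrier in electronic energy above the minimum at the reactant end of the path at ωB97M-V/def2-TZVP//B3LYP-D3(BJ)/def2-SVP in the gas phase.

Now we go on past the top, toward the bicyclic product, and look once again at the same two distances and at the energy that goes with them. Near the product end, the calculation shows that at 95% of the stretch of the path in which the bonds change the electronic energy at B3LYP-D3(BJ)/def2-SVP in the gas phase is 74.6 kcal/mol above the minimum at the reactant end of the path, with C5-C6 at 1.59 Å (bond order 0.85), C7-O2 at 1.57 Å (0.79).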